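`C/[CH:5]=[CH:1]/[CH:9]=[CH2:2].COC(=O)[CH:3]=[CH2:6]>>COC(=O)[C@@H:3]1[C@@H:5](C)[CH:1]=[CH:9][CH2:2][CH2:6]1`

`CS/[CH:5]=[CH:1]/[CH:9]=[CH2:2].COC(=O)[CH:3]=[CH2:6]>>COC(=O)[C@H:3]1[C@H:5](SC)[CH:1]=[CH:9][CH2:2][CH2:6]1`

Each of the two reactions drawn here, read from left to right, is a Diels-Alder reaction.

One group separates the two structures: the methyl member carries a methyl group on C5 of the diene, and the methylthio member carries a methylthio group there, joined to C5 through its sulfur. The rest of the drawing is the same in both reactions. The diene is a chain of four carbons, C5, C1, C9 and C2, with double bonds C1-C5 and C2-C9 and a methylene end at C2. The partner in both reactions is methyl acrylate, the dienophile, with its double bond C6-C3; C3 bears the ester group and C6 is a methylene end. Two bonds form: C2-C6 and C5-C3. No bond breaks outright. C1-C5, C2-C9 and C6-C3 each drop to a single bond, and C9-C1 rises to a double bond. The changed group sits directly on a reacting atom, C5, the carbon that takes the new bond to C3. Each product is a six-membered carbon ring with one double bond, C9-C1. In that ring C3 holds the ester group, and its neighbour C5 holds the methyl group in the methyl member and the methylthio group in the methylthio member.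

Every barrier below is an electronic energy at B3LYP-D3(BJ)/def2-SVP; at 1.0 kcal/mol or less a gap counts as too close to call; the energies in both media rest on the geometries optimised in the gas phase; both members' barriers are counted from the separated molecules.

The barriers in the gas phase are 9.0 kcal/mol for the methyl member and 7.4 kcal/mol for the methylthio member; between the two lies a gap of 1.6 kcal/mol, the methylthio member being the lower.

In a conductor-like polarizable continuum model of toluene the calculation gives 9.6 kcal/mol for the methyl member and 7.7 kcal/mol for the methylthio member; the methylthio member's is the lower by 1.9 kcal/mol.

The barriers move by +0.6 kcal/mol for the methyl member and by +0.3 kcal/mol for the methylthio member between the gas phase and the conductor-like model of toluene; the gap, the methylthio member's barrier less the methyl member's, goes from -1.6 kcal/mol to -1.9 kcal/mol: a move of 0.3 kcal/mol.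

Over 3,493 counted pairs, made of 3,736 reactions of this class, by size, the median move is 0.4 kcal/mol for a barrier and 0.2 kcal/mol for a gap, and eight gaps of ten move by 0.5 kcal/mol or less; of the 2,041 pairs whose gap is called in the gas phase, the order is kept in the conductor-like model of toluene by 1,891, turned round by none and too close to call for 150; this pair is among those counted.

As for a further pair of this class, the gap in the conductor-like model of toluene is estimated as the gap in the gas phase, plus or minus 0.5 kcal/mol in eight cases of ten; a barrier by itself moves by 0.4 kcal/mol in the median, at least twice as far as a gap (0.2 kcal/mol); what is counted is how the change of medium carries through a pair, not the error of the continuum model.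

For this pair the gap's move is 0.3 kcal/mol: within the 0.5 kcal/mol of eight in ten; the pair's order holds: the methylthio member has the lower barrier in the gas phase and in the conductor-like model of toluene.

How often such an estimate holds was counted on some computed cases of the class; for further cases it may hold less often.

Outside that comparison, on the same geometries, the more reliable ωB97M-V/def2-TZVP gives gas-phase barriers of 16.5 kcal/mol for the methyl member and 15.4 kcal/mol for the methylthio member.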